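`O=[C:1]=[CH:7]F.CC(C)(C)OC[CH:2]=[O:5]>>CC(C)(C)OC[C@H:2]1[C@@H:7](F)[C:1](=O)[O:5]1`

`CO[CH:7]=[C:1]=O.CC(C)(C)OC[CH:2]=[O:5]>>CO[C@H:7]1[C:1](=O)[O:5][C@H:2]1COC(C)(C)C`

The two reactions shown share their class: either one, taken from left to right as drawn, is a [2+2] cycloaddition of a ketene with a carbonyl compound to a beta-lactone.

The fluoro member and the methoxy member have the same aldehyde on the left-hand side, tert-butoxyacetaldehyde, with C2 as its carbonyl carbon and O5 as its carbonyl oxygen. Beside it stands a ketene, in which the central carbon C1 is double-bonded to its oxygen and to C7. The right-hand side of each member is one molecule, a beta-lactone. Its ring has four members. The ring atoms are C1, O5, C2 and C7; C1 is the carbonyl carbon of the lactone, and C2 bears the tert-butoxymethyl chain of the aldehyde. Two bonds are present on the right-hand side that are absent on the left-hand side: C7-C2 forms and C1-O5 forms. The C7-C1 double bond drops to a single bond, and the C2-O5 double bond drops to a single bond. The group that is changed sits on C7: a fluorine atom in the fluoro member, a methoxy group attached through its oxygen in the methoxy member. On the left-hand side it stands directly on the ketene carbon C7, an atom whose bonds change, beside one hydrogen. On the right-hand side it stands on that same atom, now a ring carbon bonded to C1 and C2.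

Reaction energies are ranked with their signs, the more negative being the lower, and not ranked at 1.0 kcal/mol or less apart; the same structures, those optimised at B3LYP-D3(BJ)/def2-SVP, are used at both levels; for both members the reaction energy is taken between the separate, relaxed molecules of the two sides, right-hand side less left-hand side; what is compared throughout is the electronic reaction energy in the gas phase.

At B3LYP/def2-SVP, -42.8 kcal/mol is computed as the reaction energy of the fluoro member, -38.6 kcal/mol as that of the methoxy member: the fluoro member is lower in reaction energy by 4.2 kcal/mol.

The fluoro member's reaction energy at B3LYP-D3(BJ)/def2-SVP amounts to -46.6 kcal/mol, the methoxy member's to -44.2 kcal/mol; the difference comes to 2.4 kcal/mol, and the lower value belongs to the fluoro member.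

The difference, the methoxy member's reaction energy less the fluoro member's, is what a formal exchange would cost or give: the methoxy member's reaction forwards together with the fluoro member's backwards.

The shifts from B3LYP/def2-SVP to B3LYP-D3(BJ)/def2-SVP are -3.8 kcal/mol (the fluoro member) and -5.6 kcal/mol (the methoxy member); the difference reads +4.2 kcal/mol at B3LYP/def2-SVP and +2.4 kcal/mol at B3LYP-D3(BJ)/def2-SVP and so changes by 1.8 kcal/mol.

Within the class (461 counted pairs from 357 reactions), the median shift of a reaction energy is 5.4 kcal/mol in size, the median change of a difference 0.9 kcal/mol; eight in ten differences change by 1.5 kcal/mol or less; a lower member can be named at B3LYP/def2-SVP in 396 pairs: at B3LYP-D3(BJ)/def2-SVP the same member is lower in 379, the other in none, and the call is too close in 17; this pair was itself counted for the class.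

On a further pair from this class, no correction is applied: the difference at B3LYP/def2-SVP is taken over at B3LYP-D3(BJ)/def2-SVP, and eight times out of ten that misses by 1.5 kcal/mol or less; in 379 of the 396 ranked pairs the lower member stays the same; a difference changes by 0.9 kcal/mol in the median, a reaction energy on its own shifts by 5.4 kcal/mol: at least twice as much; what is measured is the change of level, not the error of either level.

The rule, applied to this pair, misses by 1.8 kcal/mol, outside the 1.5 kcal/mol allowed; the ranking is the same both times: the fluoro member lies lower at B3LYP/def2-SVP and at B3LYP-D3(BJ)/def2-SVP.

How often such an estimate holds was counted on some computed cases of the class; for further cases it may hold less often.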